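Two neighbouring carbons stand at the centre of this drawing, one with a methyl group and an imine nitrogen, the other with a hydrogen, an amino group and an ethyl group: `[H]/[N:6]=[C:4](\C)[CH:7]([NH2:3])[CH2:9]C>>[H]/[N:3]=[CH:7]/[C:4](C)([NH2:6])[CH2:9]C`. A class here gathers steps in which the same bonds change; in this step a carbon-carbon bond forms, a hydrogen-nitrogen bond forms, a carbon-carbon bond breaks, a hydrogen-nitrogen bond breaks, a carbon-nitrogen single bond becomes a double bond and a carbon-nitrogen double bond becomes a single bond; its fellow members are steps that start from one molecule, from two public data sets, recomputed here. The class takes in which changing bonds share an atom and leaves out all else in a structure; in size the members go up to 10 non-hydrogen atoms.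

The reactant is an uncharged open chain of five carbons with two nitrogens on neighbouring carbons. C4 is the imine carbon: it bears no hydrogen, carries the methyl group and is joined to C7 and, by a double bond, to N6, which holds one hydrogen. C7 carries its one hydrogen, the amino nitrogen N3 and C9, the methylene carbon of the ethyl group. N3 holds two hydrogens, and H3 is one of them. Two bonds break and two form. C9-C7 breaks and C4-C9 forms, which hands the ethyl group to the imine carbon. N3-H3 breaks and N6-H3 forms, which hands H3 to the imine nitrogen. C7-N3 rises to a double bond, and C4-N6 drops to a single bond. At the saddle point C4, C9, C7, N3, H3 and N6 form a ring of six atoms. The product has a new imine at the far end of the chain, where C7 bears one hydrogen and N3 bears one hydrogen, and C4 is a carbon with four carbon or nitrogen neighbours: methyl, ethyl, the new amino group on N6, and C7.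

The two barriers told here count from the minimum at the reactant end of the path; in this class one molecule passes through the saddle point; all at B3LYP-D3(BJ)/def2-SVP, geometries and harmonic frequencies too, as an ideal gas at 298.15 K and 1 atm. To the electronic barrier are added the changes in zero-point energy and thermal enthalpy and the entropy term, which is minus the temperature times the change in entropy. The electronic barrier of this step, 51.2 kcal/mol, becomes 49.2 kcal/mol in free energy: the correction amounts to -2.0 kcal/mol. 39 of this class's steps give a median correction of -3.1 kcal/mol; their middle four fifths span -4.5 kcal/mol to -2.0 kcal/mol; the step told here lies at the upper end of that range. The rule to carry over: electronic barrier less 3.1 kcal/mol gives the barrier in free energy, within 1.4 kcal/mol for at least four in five counted steps. Here: 48.1 kcal/mol with the median correction, 49.2 kcal/mol by the calculation: 1.1 kcal/mol apart, inside the margin.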